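How high is the barrier for this step, and how much does that number depend on the level of theory?

Let us take it slowly and start with the groups on the reacting atoms in `c1cc([C:8]([CH:6]=[C:1]=[O:7])=[O:2])ccn1.C[C:5]#[C:10]C>>C[c:5]1[o:2][c:8](-c2ccncc2)[cH:6][c:1](=[O:7])[c:10]1C`. C8 carries the pyridine ring, has a double bond to O2 and is joined to C6 by a single bond. C6 bears one hydrogen and has a double bond to C1, and C1 in turn has a double bond to O7. In the second molecule, C5 and C10 share a triple bond, and each of them carries a methyl group. Two bonds form, O2-C5 and C1-C10, so O2, C5, C10, C1, C6 and C8 end up in a six-membered ring. In the drawn product, O2-C8 drops to a single bond, C6-C1 drops to a single bond, C5-C10 drops to a double bond, and C8-C6 gains double-bond character.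

As drawn, from left to right, this step is a [4+2] cycloaddition of an alpha-oxoketene with an alkyne to a 4H-pyran-4-one.

The drawings tell us which bonds change, and they leave the energies open. How high does the saddle point of this step stand above the two separated molecules? How far does that number differ from one level to the next on the same structures? And what is the reaction energy at each level?

The saddle point and the minima on both sides were optimised at B3LYP-D3(BJ)/def2-SVP, and every other level here is a single point on those geometries. The level is B3LYP-D3(BJ)/def2-SVP in the gas phase and the energies are given in electronic energy, unless something else is named; a barrier is counted from the separated molecules.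

Take the shifts first. The first level to look at has the same basis set in its name as the geometry's own level. Set against B3LYP-D3(BJ)/def2-SVP, B3LYP/def2-SVP//B3LYP-D3(BJ)/def2-SVP raises the barrier, counted from the separated molecules, by 6.8 kcal/mol, both in electronic energy in the gas phase. Next come the two levels with the other basis set in their names, one functional after the other. Set against B3LYP-D3(BJ)/def2-SVP, PBE0-D3(BJ)/def2-TZVP//B3LYP-D3(BJ)/def2-SVP raises the barrier, counted from the separated molecules, by 1.6 kcal/mol, both in electronic energy in the gas phase. For the third of these single points, set against B3LYP-D3(BJ)/def2-SVP, ωB97M-V/def2-TZVP//B3LYP-D3(BJ)/def2-SVP raises the barrier, counted from the separated molecules, by 7.6 kcal/mol, both in electronic energy in the gas phase.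

Now for the barriers themselves, with the geometry's own level at the head and the others in the same order. On the geometries optimised at B3LYP-D3(BJ)/def2-SVP, the saddle point's and those of the minima on both sides, the barrier in electronic energy above the separated molecules in the gas phase comes to 12.6 kcal/mol at B3LYP-D3(BJ)/def2-SVP, 19.4 kcal/mol at B3LYP/def2-SVP, 14.2 kcal/mol at PBE0-D3(BJ)/def2-TZVP and 20.2 kcal/mol at ωB97M-V/def2-TZVP.

The reaction energies remain, in that same order of levels. The geometry's own level gives a reaction energy of -61.9 kcal/mol in electronic energy between the separate, relaxed molecules of the two sides at B3LYP-D3(BJ)/def2-SVP in the gas phase. Next comes a reaction energy of -54.4 kcal/mol in electronic energy between the separate, relaxed molecules of the two sides at B3LYP/def2-SVP//B3LYP-D3(BJ)/def2-SVP in the gas phase. The third figure is a reaction energy of -63.1 kcal/mol in electronic energy between the separate, relaxed molecules of the two sides at PBE0-D3(BJ)/def2-TZVP//B3LYP-D3(BJ)/def2-SVP in the gas phase. The series closes with a reaction energy of -56.1 kcal/mol in electronic energy between the separate, relaxed molecules of the two sides at ωB97M-V/def2-TZVP//B3LYP-D3(BJ)/def2-SVP in the gas phase.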